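Notes to self on the ring expansion `C[C:3]1(/[C:5](N)=[O+:1]\[O-:6])C[CH2:9]1>>C[C:3]1=[C:5](N)[O:1][O:6][CH2:9]C1`. What the forecaster could see: the two drawn structures, the list of bonds that change, the level and the medium. What it could not see: any energy, any length, any bond order from the calculation.

What the drawings alone say. The reactant `C[C:3]1(/[C:5](N)=[O+:1]\[O-:6])C[CH2:9]1` has a three-membered carbon ring. C3 of that ring carries a methyl group and also C5. C5 carries an amino group and is drawn with a double bond to O1, which has a formal positive charge. O1 is bonded to O6, which has a formal negative charge. C9 is a methylene member of the small ring. In the product `C[C:3]1=[C:5](N)[O:1][O:6][CH2:9]C1` the atoms C3, C5, O1, O6 and C9 sit in a six-membered ring with one further methylene group, and no formal charges are left. To get there, C9-O6 forms and C9-C3 breaks. C5-C3 rises to a double bond, and C5-O1 drops to a single bond. The reacting atoms make a ring of five at the transition state.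

Now the forecast. The forecaster pictured the terminal oxygen attacking the methylene carbon while that carbon leaves C3, a shift of C9 from carbon to oxygen. It reasoned that opening the small ring and cancelling the formal charges would push the step along. The forecaster thought the amino group would support the developing double bond. The forecaster argued that the methyl group would steady the cation-like character building at C3 as the old bond stretches, a premise that is probably mistaken, since such character should build at C9, the carbon under attack. It expected costs too: the oxygen chain would have to fold back over the ring, and it mistakenly took the bond gained to be weaker than the bond given up, though a C-O bond is in fact stronger than a strained cyclopropane C-C bond. Weighing these, the forecaster concluded that the barrier should lie below that of an unassisted ring opening without being small. For the geometry, it expected the breaking bond to be stretched past its normal length but still short of severed, and it expected the forming bond to have a comparable length. The forecaster reasoned that heat release on one side and the amount of bond reorganisation on the other would put the transition state in the middle of the path.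

Now the calculation, item by item. Geometry comes ahead of energy. The old ring bond starts out as C9-C3 at 1.53 Å at the reactant end of the path, and the saddle point has C9-C3 at 2.07 Å at the transition state. On this length: the forecast of 2.10 Å for C9-C3 came out 0.03 Å too long, which counts as a hit. For the new bond to oxygen the calculation gives C9-O6 at 2.29 Å, on the way to C9-O6 at 1.42 Å at the product end of the path. On this length: the blind forecast of 2.15 Å for C9-O6 at the transition state came out 0.14 Å too short, which counts as a hit.

Next question: how far along are the bonds at the saddle point? A convention is needed here: by bond order is meant the Wiberg bond order in the IAO basis, by charge the IAO charge, at B3LYP-D3(BJ)/def2-SVP. The calculation gives C9-C3 with a bond order of 0.43 at the transition state and C9-O6 with a bond order of 0.32. In terms of progress, C9-C3 has made 53% of its change in bond order, and C9-O6 has made 32% of its change in bond order. At the transition state, C9-O6 is less advanced than C9-C3. The two bonds that only change order stand as C5-C3 with a bond order of 1.35 at the transition state and C5-O1 with a bond order of 1.21. On average the two forming and breaking bonds stand at 42% of their change in bond order, and the calculation also gives a synchronicity of 0.75 at the transition state. The path has a single stage. On the position of the saddle point: the blind forecast that the transition state would be central holds: the saddle point is central.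

Charges, for my own reference. The calculation gives O6 with a charge of -0.54 e at the reactant end of the path and O6 with a charge of -0.45 e at the transition state. For the migrating carbon it gives C9 with a charge of -0.25 e at the reactant end of the path and C9 with a charge of -0.16 e at the transition state.

Finally the energies. The convention: barriers are counted from the minimum at the reactant end of the path; unless something else is named they are given in electronic energy, in the gas phase, at ωB97M-V/def2-TZVP//B3LYP-D3(BJ)/def2-SVP. Across the whole step the calculation gives a reaction energy of -30.0 kcal/mol in electronic energy between the minima at the two ends of the path at ωB97M-V/def2-TZVP//B3LYP-D3(BJ)/def2-SVP in the gas phase. For the climb to the saddle point it gives a barrier of 36.1 kcal/mol in electronic energy above the minimum at the reactant end of the path at ωB97M-V/def2-TZVP//B3LYP-D3(BJ)/def2-SVP in the gas phase. On the barrier: the blind forecast of 24.0 kcal/mol for the barrier in electronic energy above the minimum at the reactant end of the path at ωB97M-V/def2-TZVP//B3LYP-D3(BJ)/def2-SVP in the gas phase came out 12.1 kcal/mol too low.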